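`[CH:4]1=[CH:9][CH2:8][S:2][CH:5]=[CH:1]1>>[CH:4](/[CH:9]=[CH2:8])=[CH:1]/[CH:5]=[S:2]`

`c1ccc(O[C:4]2=[CH:9][CH2:8][S:2][CH:5]=[CH:1]2)cc1>>c1ccc(O/[C:4](=[CH:1]/[CH:5]=[S:2])[CH:9]=[CH2:8])cc1`

The two reactions shown share their class: either one, taken from left to right as drawn, is a six-electron ring opening of a 2H-thiopyran, in which the bond from sulfur to the saturated ring carbon breaks, to an open-chain thiocarbonyl compound with a cis middle double bond.

Common to both reactions is the left-hand side's ring of six atoms, five carbons and one sulfur, in which S2 is joined to C5 and to the saturated carbon C8, and C4-C9 and C1-C5 are double bonds. On the right-hand side of both stands an open chain that runs C8, C9, C4, C1, C5, S2, with a methylene end at C8 and sulfur at the other end, bound to C5 alone. The bond S2-C8 breaks, and no pair of atoms is newly joined. S2-C5, C8-C9 and C4-C1 each rise to a double bond; C9-C4 and C1-C5 each drop to a single bond. The group that is changed stands on C4: a hydrogen atom in the hydrogen member, and in the phenoxy member a phenoxy group, bonded through its oxygen, on both sides of the reaction. C4 is itself an atom whose bonds change, double to C9 and single to C1 on the left-hand side, single to C9 and double to C1 on the right-hand side. S2-C8 lies further off: C9 stands between C4 and C8, and C1 and C5 stand between C4 and S2.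

Structures are not part of the comparison: reactants and products are the gas-phase ones in both media; one definition serves both members: right-hand side less left-hand side, taken between the reactant and the product, each at its lowest located minimum; a difference of 1.0 kcal/mol or less is too close to call; above that, the lower reaction energy is the more negative or less positive one; the level B3LYP-D3(BJ)/def2-SVP and electronic energy are common to the four reaction energies.

In the gas phase the reaction energy of the hydrogen member is 12.9 kcal/mol and that of the phenoxy member 10.7 kcal/mol: the phenoxy member is lower in reaction energy by 2.2 kcal/mol.

The reaction energies in a conductor-like polarizable continuum model of acetonitrile are 11.4 kcal/mol (the hydrogen member) and 8.7 kcal/mol (the phenoxy member), so that the phenoxy member lies 2.7 kcal/mol lower.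

The difference, the phenoxy member's reaction energy less the hydrogen member's, is itself a reaction energy: that of a formal exchange, the phenoxy member's reaction run forwards and the hydrogen member's run backwards.

Between the gas phase and the conductor-like model of acetonitrile the shifts in reaction energy are -1.5 kcal/mol for the hydrogen member, -2.0 kcal/mol for the phenoxy member: the difference goes from -2.2 kcal/mol to -2.7 kcal/mol, a change of 0.5 kcal/mol.

The count for this class covers 222 pairs built from 205 reactions: this change of medium shifts a reaction energy by 1.5 kcal/mol and the difference within a pair by 0.6 kcal/mol, median sizes; in eight pairs out of ten the difference changes by at most 1.3 kcal/mol; for the 181 pairs that can be ranked in the gas phase, the ranking in the conductor-like model of acetonitrile is the same in 173, reversed in none and too close to call in 8; this pair is part of that count.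

If a further pair from the class is to be judged, take the difference in the conductor-like model of acetonitrile to be its value in the gas phase: within 1.3 kcal/mol of that value eight times out of ten; the lower member stays the lower in 173 of 181 pairs that can be ranked; the 0.6 kcal/mol of a difference compares with 1.5 kcal/mol for a reaction energy on its own: at least double; agreement between the two settings is counted; the accuracy of the continuum model is a separate matter.

Carried over unchanged, this pair's difference would be off by 0.5 kcal/mol, within the 1.3 kcal/mol allowed; and the phenoxy member keeps the lower reaction energy from the gas phase to the conductor-like model of acetonitrile.

How often such an estimate holds was counted on some computed cases of the class; for further cases it may hold less often.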